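Question: how does the addition of `O=CO` to `N/N=N/O` run along its path, where does the transition state lie, and how high is the climb?

Start from the structures as drawn. In `O[CH:1]=[O:7]` the carbon C1 carries a hydroxyl group and a hydrogen and is doubly bonded to the oxygen O7. In `N/[N:6]=[N:9]/O` the nitrogen N6 carries an amino group and is doubly bonded to N9, which carries a hydroxyl group. The product `N[N:6]1[N:9](O)[O:7][CH:1]1O` is a ring of four atoms, made of C1, O7, N9 and N6, with all substituents kept where they were. Two bonds form. N6-C1 forms and N9-O7 forms. C1-O7 drops to a single bond, and N9-N6 drops to a single bond. At the transition state the reacting atoms form a ring of four atoms.

What would one expect from these structures alone? The forecaster reasoned, mistakenly, that the amino group should make N6 the nucleophilic end of the nitrogen-nitrogen double bond: as a π donor, that group in fact pushes electron density onto the far nitrogen, N9. On that mistaken premise, the forecaster reasoned that the hydroxyl-bearing N9 should be the weaker nucleophile. The forecaster thought of C1 as the natural electrophilic site, and it thought that O7 would become nucleophilic only once the carbonyl double bond was disturbed. The forecaster therefore expected N6 to attack C1 ahead of everything else, and it expected O7 to swing onto N9 afterwards. The forecaster concluded that the path would pass a single transition state yet would run in two recognisable stages. The forecaster argued that the transition state should sit around the middle of the path, since ring closure would have to wait for the carbon-nitrogen bond. For the height of the climb, the forecaster expected help from the amino group and from the acid carbon, and it expected a cost from the small ring.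

Now to the calculation, with two conventions set down. For what follows, energies are given in electronic energy at B3LYP-D3(BJ)/def2-SVP in the gas phase, unless something else is named, and a barrier is counted from the complex of the two partners. Also, the bond orders are of Wiberg's kind, in the IAO basis.

Follow the path from the reactant end and look at the two new contacts near the middle of the stretch: at 51% of the stretch of the path in which the bonds change the electronic energy at B3LYP-D3(BJ)/def2-SVP in the gas phase is 87.9 kcal/mol above the complex of the two partners, with N6-C1 at 1.68 Å (bond order 0.54), N9-O7 at 2.10 Å (0.24). The place of the saddle point comes next: the transition state comes at 59% of the stretch of the path in which the bonds change. On its position, the blind forecast that the transition state would be central holds: judged by how far the bond changes have come, the transition state is central. There, N6-C1 is further along than N9-O7 at the transition state. As to the sequence of the two new bonds, the blind forecast that N6-C1 would change before N9-O7 along the path has the numbers leaning in its favour: they put N6-C1 ahead, though not by enough on every measure for a firm call. The forecast that the path would run in two stages does not hold: the path runs in one stage.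

The top of the path corresponds to a barrier of 90.9 kcal/mol in electronic energy above the complex of the two partners at B3LYP-D3(BJ)/def2-SVP in the gas phase. A single-point energy on the same geometry yields a barrier of 89.4 kcal/mol in electronic energy above the complex of the two partners at ωB97M-V/def2-TZVP//B3LYP-D3(BJ)/def2-SVP in the gas phase. Regarding the height, the blind forecast of 31.0 kcal/mol for the barrier in electronic energy above the complex of the two partners at B3LYP-D3(BJ)/def2-SVP in the gas phase was 59.9 kcal/mol too low.

What remains is the product end, where the ring is to be inspected once more through the same two bonds: at 99% of the stretch of the path in which the bonds change the electronic energy at B3LYP-D3(BJ)/def2-SVP in the gas phase is 69.5 kcal/mol above the complex of the two partners, with N6-C1 at 1.48 Å (bond order 0.91), N9-O7 at 1.59 Å (0.85).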